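On the left of this drawing, a fluorine and an aldehyde group share one alkene carbon, and a ring oxygen stands on one carbon of the second alkene: `F[C:4](=[CH2:8])[CH:5]=[O:3].C1C[CH:6]=[CH:9]O1>>F[C:4]1=[CH:5][O:3][C@H:6]2CCO[C@H:9]2[CH2:8]1`. The step drawn here, read from left to right, is a hetero-Diels-Alder reaction of a heterodiene with an alkene.

In `[CH2:8]=[C:4](F)[CH:5]=[O:3]` the fluorine is on C4, which carries a double bond to the methylene end C8 and a single bond to the aldehyde carbon C5. C5 bears one hydrogen and a double bond to O3. The four atoms O3, C5, C4 and C8 make up the heterodiene, with the fluorine on C4 as its one substituent other than hydrogen.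

The alkene partner, `[CH:6]1=[CH:9]OCC1`, is a five-membered ring of four carbons and one oxygen. Its double bond runs between C6 and C9, and each of these carbons bears one hydrogen. C9 is bonded to the ring oxygen, and C6 to a ring methylene group.

Two bonds form. C8-C9 joins the methylene end to the carbon that bears the ring oxygen, and O3-C6 joins the aldehyde oxygen to the carbon that bears the ring methylene group. In the same step C4-C5 rises to a double bond, while C8-C4, C5-O3 and C9-C6 each drop to a single bond. The ring oxygen and the two ring methylene groups of the alkene partner change none of their bonds.

In `F[C:4]1=[CH:5][O:3][C@H:6]2CCO[C@H:9]2[CH2:8]1` a new six-membered ring containing O3 shares the C6-C9 edge with the five-membered ring. The fluorine stays on C4, which now has its double bond to C5, and C6 and C9 each keep one hydrogen and are drawn with a defined configuration.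

The geometries come from B3LYP-D3(BJ)/def2-SVP; the barriers, electronic energies in the gas phase, count from the separated molecules. At B3LYP-D3(BJ)/def2-SVP this step's barrier is 19.1 kcal/mol, at ωB97M-V/def2-TZVP 26.9 kcal/mol: a move by +7.8 kcal/mol. The class's own record, 153 steps computed alike: a median move of +7.1 kcal/mol, eight of ten from +6.2 kcal/mol to +8.0 kcal/mol: this step lies inside that span. The barrier at B3LYP-D3(BJ)/def2-SVP with the class's median added came within 0.9 kcal/mol of the barrier at ωB97M-V/def2-TZVP in eight of ten or more of these steps: allow for as much on a next step of the class. This step's own sum, 26.2 kcal/mol, misses its barrier at ωB97M-V/def2-TZVP by 0.7 kcal/mol: within the allowance.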